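Before any number is trusted, what does the drawing itself settle? Take the diene `C=C/C=C/C(F)(F)F` and the dienophile `O=C1C=CC(=O)C(Br)=C1`, shown with their reacting atoms in `FC(F)(F)/[CH:7]=[CH:8]/[CH:1]=[CH2:5].O=C1C=C(Br)C(=O)[CH:3]=[CH:9]1>>O=C1C=C(Br)C(=O)[C@@H:3]2[CH2:5][CH:1]=[CH:8][C@H:7](C(F)(F)F)[C@H:9]12`. The diene is a chain of four carbons, C7, C8, C1 and C5, with double bonds between C7 and C8 and between C1 and C5. C5 is a bare methylene end. C7 is the other end, and it bears the trifluoromethyl group. In the dienophile the reacting atoms are C3 and C9, each carrying one hydrogen and each bonded to a carbonyl carbon. The bromine stands on neither of them. It sits on the ring's other carbon-carbon double bond, and a carbonyl carbon separates its carbon from C3.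

Which bonds have to change? Two new bonds form, C5-C3 and C7-C9, and they close a ring of six atoms: C5, C3, C9, C7, C8 and C1. C3-C9 drops to a single bond, as do C5-C1 and C8-C7, and C1-C8 rises to a double bond.

What differs from member to member? Only the group on C7, the atom that must bond to C9. The other dienes are `[CH2:5]=[CH:1]/[CH:8]=[CH:7]/F` in the fluoro member, `[CH2:5]=[CH:1]/[CH:8]=[CH:7]/C` in the methyl member and `[CH2:5]=[CH:1]/[CH:8]=[CH:7]/Br` in the bromo member. The dienophile is identical in all four. As drawn, the members fall into two pairs: the fluoro and bromo members attach a halogen straight to C7, while the trifluoromethyl and methyl members attach a carbon.

From the structures alone, what would one expect? The forecaster reasoned that the barrier would depend mainly on how well the diene could give electron density to the forming bonds, and that the size of the group on C7 would count second. The forecaster judged the methyl group a small, mild donor and expected the lowest barrier from it. Bromine was thought to withdraw only moderately and to give back some density through its lone pairs; it should come second. Fluorine should deaden the diene somewhat through strong withdrawal, and it would come third. The trifluoromethyl group should withdraw strongly and add size at the carbon that must bond to C9, and it would stand highest.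

What can settle this? Energies can, once their terms are fixed: what follows is electronic energy at ωB97M-V/def2-TZVP on geometries from B3LYP-D3(BJ)/def2-SVP in the gas phase wherever nothing else is named, with each barrier counted from the separated molecules. Concerning the four barriers, the blind forecast that the barriers would rise in the order the methyl member, the bromo member, the fluoro member and the trifluoromethyl member holds as far as the calculation tells them apart: in rising order of the barrier in electronic energy above the separated molecules at ωB97M-V/def2-TZVP//B3LYP-D3(BJ)/def2-SVP in the gas phase: the methyl member, 10.8 kcal/mol; the fluoro member, 13.3 kcal/mol, and the bromo member, 13.6 kcal/mol, about the same; the trifluoromethyl member, 15.4 kcal/mol. Across the series the calculation finds a range of 4.6 kcal/mol between the lowest and the highest value of the barrier in electronic energy above the separated molecules at ωB97M-V/def2-TZVP//B3LYP-D3(BJ)/def2-SVP in the gas phase in the series.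

A gap in barriers still needs a companion: what changes from member to member along with it? Across the whole reaction, in rising order of the reaction energy in electronic energy between the separate, relaxed molecules of the two sides at ωB97M-V/def2-TZVP//B3LYP-D3(BJ)/def2-SVP in the gas phase: the fluoro member, -45.7 kcal/mol, and the bromo member, -44.8 kcal/mol, about the same; the methyl member, -42.4 kcal/mol, and the trifluoromethyl member, -42.4 kcal/mol, about the same. Does the reaction energy go along with the barrier here? Among the four members, in two of the four pairs that differ in both, the lower barrier in electronic energy above the separated molecules at ωB97M-V/def2-TZVP//B3LYP-D3(BJ)/def2-SVP in the gas phase goes with the lower reaction energy between the separate, relaxed molecules of the two sides, in the other two with the higher: the two do not go one way together; in one further pair the barrier differs though the reaction energy does not.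

How far have the forming bonds come at the transition state? A definition has to stand first: by bond order is meant the Wiberg bond order in the IAO basis, by charge the IAO charge, at B3LYP-D3(BJ)/def2-SVP. The two forming bonds have made 37% of their change in bond order on average at the transition state of the methyl member, and the two forming bonds have made 36% of their change in bond order on average at the transition state of the bromo member. The two forming bonds have made 34% of their change in bond order on average at the transition state of the fluoro member, and the two forming bonds have made 35% of their change in bond order on average at the transition state of the trifluoromethyl member. The transition state is early in all four members.

How evenly do C5-C3 and C7-C9 develop? In rising order of the synchronicity at the transition state: the methyl member, 0.81, and the bromo member, 0.85, about the same; the fluoro member, 0.91; the trifluoromethyl member, 0.98. At the transition state of the trifluoromethyl member, C5-C3 and C7-C9 are about equally far along.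

That leaves the geometry of one forming bond, taken at the end of the diene that carries no group. In rising order of the length of C5-C3 at the transition state: the methyl member, 2.07 Å; the bromo member, 2.12 Å; the fluoro member, 2.18 Å, and the trifluoromethyl member, 2.20 Å, about the same. Does the C5-C3 distance at the transition state go along with the barrier? Among the four members, in every pair that differs in both, the lower barrier in electronic energy above the separated molecules at ωB97M-V/def2-TZVP//B3LYP-D3(BJ)/def2-SVP in the gas phase goes with the shorter C5-C3 distance at the transition state; in one further pair the barrier differs though that distance does not.

What charges do the two carbons of the forming bond C7-C9 carry at the transition state? The calculation places C9 with a charge of -0.19 e at the transition state of the methyl member and C9 with a charge of -0.20 e at the transition state of the fluoro member. Beside these stand C9 with a charge of -0.18 e at the transition state of the bromo member and C9 with a charge of -0.17 e at the transition state of the trifluoromethyl member. On the carbon that bears the varied group, in rising order of the charge on C7 at the transition state: the bromo member, -0.18 e, and the trifluoromethyl member, -0.16 e, about the same; the methyl member, -0.06 e; the fluoro member, 0.20 e. Does the charge on C7 go along with the barrier? Among the four members, in three of the four pairs that differ in both, the lower barrier in electronic energy above the separated molecules at ωB97M-V/def2-TZVP//B3LYP-D3(BJ)/def2-SVP in the gas phase goes with the more positive charge on C7 at the transition state, in the other one with the more negative; in one further pair the barrier differs though that charge does not.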